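Which bonds have to be made and broken in this reaction: `CCC(=O)c1ccc[c:8]([C:2](=O)[N:6]=[N+:9]=[N-:3])c1>>CCC(=O)c1ccc[c:8]([N:6]=[C:2]=O)c1.[N:9]#[N:3]`?

C8-N6 has to be made, and C8-C2 and N6-N9 have to be broken. As drawn, from left to right, this step is a Curtius rearrangement.

Start with the one molecule on the left. It is built on a benzene ring of six carbons, and two groups stand on that ring, with one ring carbon between the two carbons that bear them. One group is a propanoyl group: a ketone carbonyl with an ethyl chain on it. None of its bonds changes in this step, and none of its atoms carries a label.

The other group, together with the ring carbon that bears it, holds every reacting atom. The ring carbon C8 bears the carbonyl carbon C2. C2 has a double bond to its oxygen and a single bond to N6, the nitrogen that opens the azide chain. Along that chain, N6 has a double bond to N9, and N9 has a double bond to N3. As drawn, N9 carries a formal positive charge, N3 carries a formal negative charge, and N6 carries none.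

Now take the changes bond by bond. C8-C2 breaks, and C8-N6 is the new bond, so N6 takes the place of C2 on the ring. N6-N9 breaks, which parts N6 from the pair N9 and N3. C2-N6 rises to a double bond, and N9-N3 rises to a triple bond.

On the right there are two molecules. The ring now bears an isocyanate group, attached through N6, with C2 bonded to N6 and to its oxygen by double bonds. N9 and N3 have left as dinitrogen, a separate molecule.

B3LYP-D3(BJ)/def2-SVP for energies, geometries and harmonic frequencies alike, an ideal gas at 298.15 K and 1 atm; in this class one molecule passes through the saddle point, and barriers count from the reactant at its lowest located minimum. A Gibbs free energy of activation adds to the electronic barrier the changes in zero-point energy, thermal enthalpy and, times minus the temperature, entropy. 41.2 kcal/mol in electronic energy, 36.5 kcal/mol in free energy: a correction of -4.7 kcal/mol. The entropy term alone comes to -2.1 kcal/mol: a single molecule keeps its translation and nearly all its rotation on the way to the saddle point. 220 reactions of the class are counted: their median correction is -3.6 kcal/mol, and four of five run from -4.9 kcal/mol to -3.1 kcal/mol; here it lies inside that range. For a further reaction of the class: its electronic barrier less 3.6 kcal/mol, margin 1.3 kcal/mol: enough in at least four of five counted reactions. Here: 41.2 kcal/mol less 3.6 kcal/mol leaves 37.6 kcal/mol, against 36.5 kcal/mol computed: 1.1 kcal/mol apart, inside the margin. This step's electronic barrier is better taken from ωB97M-V/def2-TZVP, which on the same geometries gives 32.1 kcal/mol.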